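The forecaster thought first of carbon monoxide as a reluctant partner. It reasoned that the carbon lone pair is low in energy and that the triple bond is strong, so that making the new carbon-carbon bond would cost energy before anything is recovered. The forecaster argued that the ring closure and the hydrogen transfer would demand a compact, organised arrangement, and it expected the barrier to be large on those grounds. The forecaster judged that the hydroxyl group on the alkyne and the conjugation of the product should give some help. The forecaster pictured the heavy-atom bonds forming cooperatively, and it expected a central transition state. It expected the carbon-carbon contact to be somewhat advanced, and it reasoned that the carbon-oxygen contact should be longer since the ring could close only once the alkyne had partly rehybridised.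

What has to be known before any of this can be weighed? To begin with, what the drawn structures themselves require. The reactants are `[C-:6]#[O+:7]` and `O[C:9]#[C:8]C[OH:3]`, and the product is the single molecule `O/[C:9]([CH:6]=[O:7])=[C:8]1\C[O:3]1`. Between the reactant and product pictures C9-C6 forms, C8-O3 forms and closes a three-membered ring, C6-H3 forms, and O3-H3 breaks. The reacting atoms make up a ring of five atoms at the saddle point.

How far apart are these atoms there? The calculation gives C6-H3 at 1.25 Å and C8-O3 at 2.20 Å and C9-C6 at 1.74 Å and O3-H3 at 1.34 Å at the transition state. A length alone says nothing on bonding, and a convention is needed: bond orders are Wiberg bond orders in the IAO basis and charges are IAO charges, at B3LYP-D3(BJ)/def2-SVP on the data set's geometries. On that footing the calculation gives C9-C6 with a bond order of 0.64 at the transition state and C8-O3 with a bond order of 0.35. For the hydrogen it gives C6-H3 with a bond order of 0.60 and O3-H3 with a bond order of 0.31. How do the two heavy-atom bonds compare in their share of change? On the carbon-carbon bond, C9-C6 has made 62% of its change in bond order, and on the ring closure, C8-O3 has made 32% of its change in bond order. C9-C6 is further along than C8-O3 at the transition state. Over the whole set, the four forming and breaking bonds have made 56% of their change in bond order on average at the transition state.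

How high does the saddle point stand? That question needs a convention too: energies are given in electronic energy at B3LYP-D3/TZVP in the gas phase, unless something else is named, and a barrier is counted from the separate reactants, each as the data set optimised it on its own. The RGD1 data set gives the energies, at B3LYP-D3/TZVP; ours, on the set's geometries, are the bond orders and charges, at B3LYP-D3(BJ)/def2-SVP; the set assigned the saddle point to this reaction with a trained classifier, and it reports no path followed from it at a DFT level. The calculation then gives a 46.7 kcal/mol barrier in electronic energy at B3LYP-D3/TZVP in the gas phase (above the separate reactants, each as the data set optimised it on its own). For the two sides it gives a reaction energy of -14.5 kcal/mol in electronic energy at B3LYP-D3/TZVP in the gas phase (between the molecules of the two sides, each as the data set optimised it on its own). For the way back it gives a 61.2 kcal/mol reverse barrier in electronic energy at B3LYP-D3/TZVP in the gas phase (above the product as the data set optimised it on its own).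

Now the verdicts, item by item. On the barrier: the blind forecast of 42.0 kcal/mol for the barrier in electronic energy at B3LYP-D3/TZVP in the gas phase (above the separate reactants, each as the data set optimised it on its own) came out 4.7 kcal/mol too low. On the carbon-carbon distance: the blind forecast of 1.95 Å for C9-C6 at the transition state came out 0.21 Å too long. On the ring-closing distance: the forecast of 2.05 Å for C8-O3 came out 0.15 Å too short, which counts as a hit. On the position of the saddle point: the blind forecast that the transition state would be central holds: the transition state is central.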